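Here is the step, and you begin with the bonds it has to make and break: `COC(=O)c1ccc(N2[CH2:1][CH:5]=[CH:3][CH2:6]2)cc1>>COC(=O)c1ccc(-n2[cH:1][cH:5][cH:3][cH:6]2)cc1.[H][H]`. H1-H6 forms, H1-C1 breaks and C6-H6 breaks. What else changes in the drawing? C1 and C6 are both bonded to the ring nitrogen, and each gives up one hydrogen. C1-C5 rises to a double bond, C3-C6 rises to a double bond, and C5-C3 drops to a single bond. The five-membered ring stays closed, and the aryl ring with its ester group stays on the nitrogen. The step drawn here, read from left to right, is a loss of dihydrogen from a five-membered ring (a 1,4-elimination across the ring).

The saddle point and the minima on both sides were optimised at B3LYP-D3(BJ)/def2-SVP in the gas phase, and every other level you meet today is a single point on those structures. So what do you want to know? How high is the barrier at each level? What does the reaction energy come to? And how far does each level stand from the geometry's own?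

For what comes next, energies are given in electronic energy at B3LYP-D3(BJ)/def2-SVP in the gas phase and a barrier is counted from the reactant at its lowest located minimum, unless something else is named. Begin with the level that found the structures: the step has a barrier that comes to 55.9 kcal/mol in electronic energy above the reactant at its lowest located minimum at B3LYP-D3(BJ)/def2-SVP in the gas phase. Now take the single points one at a time. Keep the basis set, and the calculation has a barrier that comes to 57.6 kcal/mol in electronic energy above the reactant at its lowest located minimum at B3LYP/def2-SVP//B3LYP-D3(BJ)/def2-SVP in the gas phase. Keep the functional of the geometry and change the basis set, and you have a barrier that comes to 56.0 kcal/mol in electronic energy above the reactant at its lowest located minimum at B3LYP-D3(BJ)/def2-TZVP//B3LYP-D3(BJ)/def2-SVP in the gas phase. A second functional brings a barrier that comes to 55.6 kcal/mol in electronic energy above the reactant at its lowest located minimum at PBE0-D3(BJ)/def2-SVP//B3LYP-D3(BJ)/def2-SVP in the gas phase. Two further levels remain, each with its own functional and basis set. The first of them brings a barrier that comes to 57.1 kcal/mol in electronic energy above the reactant at its lowest located minimum at ωB97M-V/def2-TZVP//B3LYP-D3(BJ)/def2-SVP in the gas phase. The second brings a barrier that comes to 59.2 kcal/mol in electronic energy above the reactant at its lowest located minimum at ωB97X-D/6-311+G(d,p)//B3LYP-D3(BJ)/def2-SVP in the gas phase.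

Now the other end of the path. What separates the two sides of the step? In the same order, you open with a 12.7 kcal/mol reaction energy in electronic energy between the separate, relaxed molecules of the two sides at B3LYP-D3(BJ)/def2-SVP in the gas phase and an 11.0 kcal/mol reaction energy in electronic energy between the separate, relaxed molecules of the two sides at B3LYP/def2-SVP//B3LYP-D3(BJ)/def2-SVP in the gas phase. Next stand a 10.6 kcal/mol reaction energy in electronic energy between the separate, relaxed molecules of the two sides at B3LYP-D3(BJ)/def2-TZVP//B3LYP-D3(BJ)/def2-SVP in the gas phase and a 16.4 kcal/mol reaction energy in electronic energy between the separate, relaxed molecules of the two sides at PBE0-D3(BJ)/def2-SVP//B3LYP-D3(BJ)/def2-SVP in the gas phase. The series closes with a 12.9 kcal/mol reaction energy in electronic energy between the separate, relaxed molecules of the two sides at ωB97M-V/def2-TZVP//B3LYP-D3(BJ)/def2-SVP in the gas phase and a 14.9 kcal/mol reaction energy in electronic energy between the separate, relaxed molecules of the two sides at ωB97X-D/6-311+G(d,p)//B3LYP-D3(BJ)/def2-SVP in the gas phase.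

Back to the barrier, then, with each level set against the geometry's own, in the order you already know. In electronic energy in the gas phase, the change from B3LYP-D3(BJ)/def2-SVP to B3LYP/def2-SVP//B3LYP-D3(BJ)/def2-SVP raises the barrier, counted from the reactant at its lowest located minimum, by 1.7 kcal/mol. Next, in electronic energy in the gas phase, the change from B3LYP-D3(BJ)/def2-SVP to B3LYP-D3(BJ)/def2-TZVP//B3LYP-D3(BJ)/def2-SVP moves the barrier, counted from the reactant at its lowest located minimum, by 0.1 kcal/mol: the two values count as about the same. Then the second functional: in electronic energy in the gas phase, the change from B3LYP-D3(BJ)/def2-SVP to PBE0-D3(BJ)/def2-SVP//B3LYP-D3(BJ)/def2-SVP moves the barrier, counted from the reactant at its lowest located minimum, by 0.3 kcal/mol: the two values count as about the same. For the fourth level on your list, in electronic energy in the gas phase, the change from B3LYP-D3(BJ)/def2-SVP to ωB97M-V/def2-TZVP//B3LYP-D3(BJ)/def2-SVP raises the barrier, counted from the reactant at its lowest located minimum, by 1.2 kcal/mol. And for the fifth, in electronic energy in the gas phase, the change from B3LYP-D3(BJ)/def2-SVP to ωB97X-D/6-311+G(d,p)//B3LYP-D3(BJ)/def2-SVP raises the barrier, counted from the reactant at its lowest located minimum, by 3.3 kcal/mol.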